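`O=[N+]([O-])c1ccc([C:5]#[N+:6][O-:9])cc1.N#C[C:4]#[C:8]C#N`

Start with the five atoms that form a ring at the saddle point: C4, C5, N6, O9 and C8. Where do you find them in the molecules? Here is the reaction as drawn: `O=[N+]([O-])c1ccc([C:5]#[N+:6][O-:9])cc1.N#C[C:4]#[C:8]C#N>>N#C[c:4]1[c:5](-c2ccc([N+](=O)[O-])cc2)[n:6][o:9][c:8]1C#N`. In the molecule on the left, C5 carries the nitrophenyl ring and is joined to N6, and N6 is joined to O9. In its partner, C4 and C8 share a triple bond, and each of the two carries a cyano group. Which bonds must form? C5-C4 forms, O9-C8 forms, and the new ring closes. C5-N6 and C4-C8 are drawn as triple bonds on the left, and on the right both stand in that ring. The step drawn here, read from left to right, is a 1,3-dipolar cycloaddition of a nitrile oxide to an alkyne.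

Now put three questions to this step. How high is the barrier? How much energy does the reaction set free? How far does each number differ from level to level? The saddle point and the minima on both sides were optimised at B3LYP-D3(BJ)/def2-SVP, in the gas phase, and every other level here is a single point on those geometries. The setting, unless another is named: electronic energy, B3LYP-D3(BJ)/def2-SVP, the gas phase, with a barrier measured from the separated molecules.

What comes out where the geometry was found? The calculation yields a barrier of 9.7 kcal/mol in electronic energy above the separated molecules at B3LYP-D3(BJ)/def2-SVP in the gas phase. For the step as a whole, you get a reaction energy that comes to -73.1 kcal/mol in electronic energy between the separate, relaxed molecules of the two sides at B3LYP-D3(BJ)/def2-SVP in the gas phase.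

Next, leave out the dispersion term. The step then shows a barrier of 17.0 kcal/mol in electronic energy above the separated molecules at B3LYP/def2-SVP//B3LYP-D3(BJ)/def2-SVP in the gas phase. Its two sides are separated by a reaction energy that comes to -65.8 kcal/mol in electronic energy between the separate, relaxed molecules of the two sides at B3LYP/def2-SVP//B3LYP-D3(BJ)/def2-SVP in the gas phase. What does that term do to the barrier? At B3LYP-D3(BJ)/def2-SVP, in electronic energy, the D3(BJ) dispersion term lowers the barrier, counted from the separated molecules, by 7.3 kcal/mol.

Now take a third level, M06-2X/6-311+G(d,p). Here you read a barrier of 13.8 kcal/mol in electronic energy above the separated molecules at M06-2X/6-311+G(d,p)//B3LYP-D3(BJ)/def2-SVP in the gas phase. The two sides of the step show a reaction energy that comes to -76.9 kcal/mol in electronic energy between the separate, relaxed molecules of the two sides at M06-2X/6-311+G(d,p)//B3LYP-D3(BJ)/def2-SVP in the gas phase. And the shift against the geometry's own level? Going from B3LYP-D3(BJ)/def2-SVP to M06-2X/6-311+G(d,p)//B3LYP-D3(BJ)/def2-SVP, in electronic energy in the gas phase, raises the barrier, counted from the separated molecules, by 4.1 kcal/mol.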